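`[Pd+:4]<-1<-2(<-[CH:5](C#N)=[CH2:2]2)(<-[P:1](c2ccccc2[P:3]1(C)C)(C)C)[c:6]1c(cc(c(Cl)c1)-c1oc(nn1)COc1c(C)cccc1)F`

A: Next to Pd4 sit an aryl ring held through C6, an alkene with a cyano group on C5, and a chelate held through P1 and P3. The aryl ring also carries a fluorine beside C6, a chlorine, and an oxadiazole with an ether arm.

B: Here is the step: `[Pd+:4]<-1<-2(<-[CH:5](C#N)=[CH2:2]2)(<-[P:1](c2ccccc2[P:3]1(C)C)(C)C)[c:6]1c(cc(c(Cl)c1)-c1oc(nn1)COc1c(C)cccc1)F>>[Pd+:4]1<-2<-3(<-[P:3](C)(C)c4ccccc4[P:1]3(C)C)<-[cH]3c(Cl)c(cc([c:6]32[CH2:2][C@H:5]1C#N)F)-c1oc(nn1)COc1ccccc1C`

A: How do I read it?

B: An arrow in the drawing shows a ligand atom that lends electrons to the metal, and neighbouring carbons with arrows are held side-on as one unit. At the start Pd4 carries bis(dimethylphosphino)benzene.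

A: And the method?

B: Behind the structures and energies stands OrbMol v2 (a neural network potential). The whole bears a single positive charge overall, with no counterion.

A: What kind of step?

B: What happens here is an insertion of an alkene into a bond between cationic palladium and an aryl carbon. As drawn, C6-C2 forms, Pd4-C2 breaks, C5-C2 drops to a single bond, Pd4-C5 becomes a sigma bond and Pd4-C6 loosens. This is one step of the cycle, from a complex treated as formed.

A: And the ends?

B: The ring that moved stays on Pd4 at the end, side-on through C6 and its neighbour. On Pd4, C6 lies opposite P1 at the start and C5 opposite P3 at the end; forms with the ligands rearranged were not examined. At the start the alkene already lies in the plane of the other ligands, and the cost of turning it from an upright form is not counted.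

B: The forecaster was given the drawing, the kind of step, the method and a note on the starting form, and no number. The forecaster noted that the alkene already stood in the plane, and that the rigid chelate on the cationic metal kept P1 firmly held. The cyano group made C2 electrophilic, so the aryl was taken to migrate there, leaving the metal on C5, at a fairly low barrier. The forecaster reasoned that the fluorine and the chlorine strengthened the metal-aryl bond, and for that it added a little. It judged that the distant oxadiazole arm did little. The saddle was pictured as tight, with Pd4-C6 stretched only slightly, the metal keeping contact through the ipso carbon. It reasoned that trading a pi bond for a sigma bond was clearly downhill, and that the side-on hold of the ring repaid part of the lost coordination.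

A: What did the calculation find?

B: C6-C2 reads 2.04 Å at the saddle point, against 2.64 Å in the first minimum and 1.51 Å in the second minimum. The guess for C6-C2 at the saddle, 2.02 Å, turned out 0.02 Å too short. In the first minimum Pd4-C6 is 2.07 Å, at the saddle point 2.13 Å. On Pd4-C6 at the saddle the forecaster named 2.14 Å, which is 0.01 Å too long.

A: And the alkene carbons?

B: Pd4-C2 comes to 2.33 Å in the transition structure, against 2.34 Å in the first minimum and 2.76 Å in the second minimum. At the transition state C5-C2 stands at 1.43 Å; it is 1.36 Å in the first minimum and 1.53 Å in the second minimum. At the transition state Pd4-C5 is 2.14 Å, in the second minimum 2.10 Å.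

A: And the chelate?

B: Pd4-P1 is 2.35 Å in the first minimum, 2.28 Å at the transition state and 2.24 Å in the second minimum. Pd4-P3 moves from 2.26 Å through 2.29 Å in the transition structure to 2.35 Å.

A: Now the energies.

B: OrbMol v2 aims to copy ωB97M-V/def2-TZVPD; a small network taught at this level on like steps corrected its electronic energies. The angle P1-Pd4-P3 reads 84° at the saddle point, against 85° in the first minimum and 86° in the second minimum. Values are gas-phase electronic energy, measured from the starting minimum. The path crosses a saddle point 7.4 kcal/mol above the start. The barrier comes from a single starting conformer. On the barrier the forecaster gave 16.0 kcal/mol, which is 8.6 kcal/mol too high.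

A: And the end?

B: Counted from the start, the final form is 23.5 kcal/mol lower. The profile also holds 30.9 kcal/mol for the reverse step. The guess for end minus start, -13.0 kcal/mol, proved 10.5 kcal/mol too high.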